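Starting from the drawn structures of this step, which bonds are new on the product side, which are gone, and what sits at the reacting atoms?

In the step `COc1cccc(/[N:8]=[C:2](\C)[O:3][C:5](C)=O)c1>>COc1cccc([N:8]([C:2](C)=[O:3])[C:5](C)=O)c1`, N8 carries an aryl ring with a methoxy group meta to the nitrogen, C2 carries a methyl group, and C5 carries a methyl group and a doubly bonded oxygen.

As drawn, from left to right, this step is a Mumm rearrangement.

The reactant is a neutral molecule in which a chain runs from the aryl ring through N8, C2 and O3 to C5. N8 bears no hydrogen: it is bonded to the ring and doubly bonded to C2. C2 has three partners, namely N8, O3 and its methyl group. O3 stands between C2 and C5, singly bonded to each, and the unit on O3 beyond C2 is an acetyl group with C5 as its carbonyl carbon.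

The product is a neutral imide. Its N8 has three carbon partners: the aryl ring, C2 and C5. Each of C2 and C5 is now the carbonyl carbon of an acetyl group on that nitrogen, and O3 is a terminal oxygen on C2.

N8-C5 is the new bond on the product side, and O3-C5 is gone. C5 passes from O3 to N8, taking its methyl group and its doubly bonded oxygen with it. N8 and O3 are both direct neighbours of C2 in the reactant, and both remain so in the product. C2-O3 rises to a double bond, and C2-N8 drops to a single bond.

Reaction energies are differences between the reactant and the product, each at its lowest located minimum; only the level of the energy changes: the geometries are those of B3LYP-D3(BJ)/def2-SVP; the comparison is of electronic energies in the gas phase.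

From B3LYP-D3(BJ)/def2-SVP to B3LYP-D3(BJ)/def2-TZVP this step's reaction energy goes from -14.4 kcal/mol to -12.1 kcal/mol, a shift of +2.3 kcal/mol.

Among the 147 steps counted for this class, shifts run from +1.2 kcal/mol to +2.8 kcal/mol in eight cases of ten, with a median of +2.1 kcal/mol; this step is among those counted and lies inside that span.

Given a further step of the class, its reaction energy at B3LYP-D3(BJ)/def2-SVP plus 2.1 kcal/mol stands for the one at B3LYP-D3(BJ)/def2-TZVP, allowing 0.9 kcal/mol (how far the span above reaches from its median); that margin is on the change of level alone.

Applied to this step, the rule turns -14.4 kcal/mol into -12.3 kcal/mol (plus 2.1 kcal/mol); the calculation at B3LYP-D3(BJ)/def2-TZVP has -12.1 kcal/mol, 0.2 kcal/mol away, inside the margin.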